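For the step `N#[C:4]/[CH:1]=[CH:2]\[NH:6]O>>[CH:1]#[CH:2].N#[C:4][NH:6]O`, which bonds change between which atoms, how far is its barrier corrected, and what margin belongs on a further step of its class? A cyano group, attached through C4, sits on C1 of `N#[C:4]/[CH:1]=[CH:2]\[NH:6]O`, and a hydroxyamino group, attached through N6, sits on C2; each of these two alkene carbons also bears one hydrogen, and as drawn the two groups stand cis across the double bond. A class here gathers steps in which the same bonds change; in this step a carbon-nitrogen bond forms, a carbon-carbon bond breaks, a carbon-nitrogen bond breaks and a carbon-carbon double bond becomes a triple bond; its fellow members are steps that start from one molecule, from a public data set, recomputed here. Membership goes by the changing bonds and by which of them share an atom, not by what else the molecule bears; the largest member has 10 non-hydrogen atoms. The reactant is an open chain in which C4 and N6 are linked only through C1 and C2. C4 keeps its triple bond to the cyano nitrogen, and N6 bears one hydrogen and the hydroxyl group. The new bond N6-C4 forms between the nitrogen on C2 and the cyano carbon on C1. C1-C4 breaks and N6-C2 breaks, in the same step, and C2-C1 rises to a triple bond. At the saddle point C1, C2, N6 and C4 form a ring of four atoms. One molecule gives two: ethyne, `[CH:1]#[CH:2]`, whose carbons C1 and C2 each bear one hydrogen, and `N#[C:4][NH:6]O`, in which N6 now bears the cyano group through C4.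
B3LYP-D3(BJ)/def2-SVP, gas phase, for energies, geometries and harmonic frequencies alike; in this class one molecule passes through the saddle point, and both barriers count from the minimum at the reactant end of the path. The energy that vibrations keep at absolute zero, the zero-point energy, differs between starting point and saddle point: that difference is added to the electronic barrier. This step's barrier: 99.9 kcal/mol in electronic energy, 96.5 kcal/mol with zero-point energy; the correction is -3.4 kcal/mol. In the 50 steps counted for this class the median correction is -2.8 kcal/mol, four in five from -3.8 kcal/mol to -2.2 kcal/mol; this step's correction lies inside that range. For a further step of the class: its electronic barrier less 2.8 kcal/mol, margin 1.0 kcal/mol: enough in at least four of five counted steps. What the median correction gives here, 97.1 kcal/mol, misses the computed 96.5 kcal/mol by 0.6 kcal/mol: inside the margin.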